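Take the reaction as drawn and start with the groups: `CC[C:8](C)=[C:3]=O.CC(C)[CH:9]=[C:7]=O>>CC[C@:8]1(C)[C:3](=O)[C@H:9](C(C)C)[C:7]1=O`. What sits on the reacting atoms? In the first molecule, C8 carries an ethyl group and a methyl group, and it is doubly bonded to C3, which in turn is doubly bonded to oxygen. In the second, C9 carries an isopropyl group and one hydrogen, and it is doubly bonded to C7, which also has a double bond to oxygen.

As drawn, from left to right, this step is a [2+2] cycloaddition of two ketenes to a cyclobutane-1,3-dione.

What has to change? You can read it off the product: C8-C7 forms, and C3-C9 forms. C8-C3 drops to a single bond, and C9-C7 drops to a single bond. The drawn product has a four-membered ring of C8, C3, C9 and C7, with one oxygen on C3 and one on C7.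

Where do the geometries come from? The saddle point and the minima on both sides were optimised at B3LYP-D3(BJ)/def2-SVP, and every other level here is a single point on those geometries. That leaves you two questions. How high is the barrier, and how far does its number differ from level to level?

Energies are given in electronic energy at B3LYP-D3(BJ)/def2-SVP in the gas phase, unless something else is named, and a barrier is counted from the separated molecules. For this step the calculation gives a barrier in electronic energy above the separated molecules at B3LYP-D3(BJ)/def2-SVP in the gas phase that comes to 11.6 kcal/mol. Between the two sides it comes with a reaction energy of -33.3 kcal/mol in electronic energy between the separate, relaxed molecules of the two sides at B3LYP-D3(BJ)/def2-SVP in the gas phase.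

Now keep the geometries and change the basis set, which brings you to B3LYP-D3(BJ)/6-31G(d). The step now has a barrier in electronic energy above the separated molecules at B3LYP-D3(BJ)/6-31G(d)//B3LYP-D3(BJ)/def2-SVP in the gas phase that comes to 10.9 kcal/mol. For the two sides, you get a reaction energy of -34.0 kcal/mol in electronic energy between the separate, relaxed molecules of the two sides at B3LYP-D3(BJ)/6-31G(d)//B3LYP-D3(BJ)/def2-SVP in the gas phase. What is the shift? In electronic energy in the gas phase, the change from B3LYP-D3(BJ)/def2-SVP to B3LYP-D3(BJ)/6-31G(d)//B3LYP-D3(BJ)/def2-SVP moves the barrier, counted from the separated molecules, by 0.7 kcal/mol, which counts as about the same.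

Next, change both the functional and the basis set, which brings you to M06-2X/6-311+G(d,p). Here the step has a barrier in electronic energy above the separated molecules at M06-2X/6-311+G(d,p)//B3LYP-D3(BJ)/def2-SVP in the gas phase that comes to 15.0 kcal/mol. The two sides come with a reaction energy of -31.0 kcal/mol in electronic energy between the separate, relaxed molecules of the two sides at M06-2X/6-311+G(d,p)//B3LYP-D3(BJ)/def2-SVP in the gas phase. And the shift this time? In electronic energy in the gas phase, the change from B3LYP-D3(BJ)/def2-SVP to M06-2X/6-311+G(d,p)//B3LYP-D3(BJ)/def2-SVP raises the barrier, counted from the separated molecules, by 3.4 kcal/mol.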